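The bonds to sort out are all in `O=[C:8]1[CH2:6][CH2:9][N:1]1c1ccc(Cl)cc1>>O=[C:8]=[N:1]c1ccc(Cl)cc1.[CH2:6]=[CH2:9]`. C6-C8 breaks and C9-N1 breaks. C6-C9 rises to a double bond, and N1-C8 rises to a double bond. The four-membered ring of N1, C8, C6 and C9 opens, while the carbonyl oxygen on C8 and the chlorinated aromatic ring on N1 stay where they are. As drawn, from left to right, this step is a [2+2] cycloreversion of a beta-lactam to an alkene and an isocyanate.

How high is the saddle point between these two sides? What does the step cost overall? And when I read such a barrier in a paper, how far does the number depend on the level behind it? The level is B3LYP-D3(BJ)/def2-SVP in the gas phase and the energies are given in electronic energy, unless something else is named; a barrier is counted from the reactant at its lowest located minimum. The saddle point and the minima on both sides were optimised at B3LYP-D3(BJ)/def2-SVP, and each further level is a single point on those geometries.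

The geometry's own level gives a 58.4 kcal/mol barrier in electronic energy above the reactant at its lowest located minimum at B3LYP-D3(BJ)/def2-SVP in the gas phase. For the whole step, the calculation has a 21.1 kcal/mol reaction energy in electronic energy between the separate, relaxed molecules of the two sides at B3LYP-D3(BJ)/def2-SVP in the gas phase.

Now for the single points, one at a time. The first keeps the basis set of the geometry's level and gives a 58.1 kcal/mol barrier in electronic energy above the reactant at its lowest located minimum at B3LYP/def2-SVP//B3LYP-D3(BJ)/def2-SVP in the gas phase. Its figure for the whole step is a 16.1 kcal/mol reaction energy in electronic energy between the separate, relaxed molecules of the two sides at B3LYP/def2-SVP//B3LYP-D3(BJ)/def2-SVP in the gas phase. Set against B3LYP-D3(BJ)/def2-SVP, B3LYP/def2-SVP//B3LYP-D3(BJ)/def2-SVP moves the barrier, counted from the reactant at its lowest located minimum, by 0.3 kcal/mol, which counts as about the same, both in electronic energy in the gas phase.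

Next the basis set changes. This single point has a 55.9 kcal/mol barrier in electronic energy above the reactant at its lowest located minimum at B3LYP/6-31G(d)//B3LYP-D3(BJ)/def2-SVP in the gas phase. Between the two sides it shows a 17.3 kcal/mol reaction energy in electronic energy between the separate, relaxed molecules of the two sides at B3LYP/6-31G(d)//B3LYP-D3(BJ)/def2-SVP in the gas phase. Set against B3LYP-D3(BJ)/def2-SVP, B3LYP/6-31G(d)//B3LYP-D3(BJ)/def2-SVP lowers the barrier, counted from the reactant at its lowest located minimum, by 2.5 kcal/mol, both in electronic energy in the gas phase.

Two levels remain, each with its own functional and its own basis set. One of them brings a 60.7 kcal/mol barrier in electronic energy above the reactant at its lowest located minimum at M06-2X/6-311+G(d,p)//B3LYP-D3(BJ)/def2-SVP in the gas phase. For the overall step it brings a 20.7 kcal/mol reaction energy in electronic energy between the separate, relaxed molecules of the two sides at M06-2X/6-311+G(d,p)//B3LYP-D3(BJ)/def2-SVP in the gas phase. Set against B3LYP-D3(BJ)/def2-SVP, M06-2X/6-311+G(d,p)//B3LYP-D3(BJ)/def2-SVP raises the barrier, counted from the reactant at its lowest located minimum, by 2.3 kcal/mol, both in electronic energy in the gas phase.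

The remaining single point carries a 60.6 kcal/mol barrier in electronic energy above the reactant at its lowest located minimum at ωB97M-V/def2-TZVP//B3LYP-D3(BJ)/def2-SVP in the gas phase. Across the step it carries a 20.7 kcal/mol reaction energy in electronic energy between the separate, relaxed molecules of the two sides at ωB97M-V/def2-TZVP//B3LYP-D3(BJ)/def2-SVP in the gas phase. Set against B3LYP-D3(BJ)/def2-SVP, ωB97M-V/def2-TZVP//B3LYP-D3(BJ)/def2-SVP raises the barrier, counted from the reactant at its lowest located minimum, by 2.2 kcal/mol, both in electronic energy in the gas phase.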